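One saddle point can be quoted as several barriers, so what is the barrier of the step `FC(F)(F)[C:8]#[N+:7][S-:6].COC[C:2]#[N:5]>>COC[c:2]1[s:6][n:7][c:8](C(F)(F)F)[n:5]1`, and what does each number mean?

Two bonds have to be made, C8-N5 and S6-C2, and the drawing shows none that has to be broken outright. C8-N7 and N5-C2, the triple bonds of the two reactants, turn into ring bonds of the product. The trifluoromethyl group stays on C8, and the methoxymethyl group stays on C2. The product carries a five-membered ring.

As drawn, from left to right, this step is a 1,3-dipolar cycloaddition of a nitrile sulfide to a nitrile.

Two questions are open. How high is the saddle point above the starting molecules, and how much does that number depend on the kind of energy quoted?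

For the reference number, barriers are counted from the separated molecules; unless something else is named they are given in electronic energy, in the gas phase, at ωB97M-V/def2-TZVP//B3LYP-D3(BJ)/def2-SVP. On this footing the step has a barrier of 3.6 kcal/mol in electronic energy above the separated molecules at ωB97M-V/def2-TZVP//B3LYP-D3(BJ)/def2-SVP in the gas phase.

Each kind of energy that comes next keeps the same saddle point and the same separated molecules as its two ends. The first stop is zero-point energy, where the step has a barrier of 4.5 kcal/mol in electronic energy with zero-point energy above the separated molecules at ωB97M-V/def2-TZVP//B3LYP-D3(BJ)/def2-SVP in the gas phase. As a shift, going from electronic energy to electronic energy with zero-point energy at B3LYP-D3(BJ)/def2-SVP in the gas phase moves the barrier, counted from the separated molecules, by 0.9 kcal/mol, which counts as about the same.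

The step then has a barrier of 4.1 kcal/mol in enthalpy above the separated molecules at ωB97M-V/def2-TZVP//B3LYP-D3(BJ)/def2-SVP in the gas phase. As a shift, going from electronic energy to enthalpy at B3LYP-D3(BJ)/def2-SVP in the gas phase moves the barrier, counted from the separated molecules, by 0.5 kcal/mol, which counts as about the same.

Free energy comes next, and the step has a barrier of 17.0 kcal/mol in free energy (harmonic, 1 atm) above the separated molecules at ωB97M-V/def2-TZVP//B3LYP-D3(BJ)/def2-SVP in the gas phase. As a shift, going from electronic energy to free energy (harmonic, 1 atm) at B3LYP-D3(BJ)/def2-SVP in the gas phase raises the barrier, counted from the separated molecules, by 13.4 kcal/mol.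

What happens when the soft vibrations are handled differently? The treatment of low modes after Grimme places the entropy of each vibration between that of a harmonic oscillator and that of a free rotor, closer to the rotor the softer the vibration, and it leaves zero-point energy and enthalpy harmonic. With this treatment the step has a barrier of 17.3 kcal/mol in free energy (low modes after Grimme, 1 atm) above the separated molecules at ωB97M-V/def2-TZVP//B3LYP-D3(BJ)/def2-SVP in the gas phase. As a shift, going from electronic energy to free energy (low modes after Grimme, 1 atm) at B3LYP-D3(BJ)/def2-SVP in the gas phase raises the barrier, counted from the separated molecules, by 13.7 kcal/mol.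

The last choice is the standard state. The harmonic treatment now gives a barrier of 15.1 kcal/mol in free energy (harmonic, 1 M) above the separated molecules at ωB97M-V/def2-TZVP//B3LYP-D3(BJ)/def2-SVP in the gas phase, and going from electronic energy to free energy (harmonic, 1 M) at B3LYP-D3(BJ)/def2-SVP in the gas phase raises the barrier, counted from the separated molecules, by 11.5 kcal/mol. The Grimme treatment gives a barrier of 15.5 kcal/mol in free energy (low modes after Grimme, 1 M) above the separated molecules at ωB97M-V/def2-TZVP//B3LYP-D3(BJ)/def2-SVP in the gas phase, and going from electronic energy to free energy (low modes after Grimme, 1 M) at B3LYP-D3(BJ)/def2-SVP in the gas phase raises the barrier, counted from the separated molecules, by 11.9 kcal/mol.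

Where does the step lead once the ring is closed?

The step shows a -54.6 kcal/mol reaction energy in electronic energy between the minima at the two ends of the path at B3LYP-D3(BJ)/def2-SVP in the gas phase.

The path ends with a -62.9 kcal/mol reaction energy in electronic energy between the minima at the two ends of the path at ωB97M-V/def2-TZVP//B3LYP-D3(BJ)/def2-SVP in the gas phase.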